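Look at the drawn step, `C1CC([c:8]2[n:5][n:7][cH:2][n:6][n:3]2)C1.C[CH:10]=[CH2:11]>>C[C@@H:10]1[C@H:2]2[N:7]=[N:5][C@:8](C3CCC3)([N:3]=[N:6]2)[CH2:11]1`, and name the bonds that have to be made and broken. Two new bonds form, C2-C10 and C8-C11, and no bond breaks outright. Where do they land? The six-membered ring of the reactant holds four nitrogens and two carbons, C2 and C8, and the cyclobutyl group stands on C8. The methyl group stands on C10. What becomes of the remaining bonds? C10-C11 drops to a single bond. N7-N5 rises to a double bond, and N6-N3 rises to a double bond. C2-N7 and C2-N6 drop to single bonds, and N5-C8 and N3-C8 drop to single bonds too. The step drawn here, read from left to right, is a Diels-Alder reaction of an azine with an alkene or allene.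

Where was the saddle point found? The saddle point and the minima on both sides were optimised at B3LYP-D3(BJ)/def2-SVP, in the gas phase. Every other level you meet is a single point on those geometries. Two questions stay open. How high is the barrier at each level? And how far apart do the levels put it?

One convention before the numbers: unless the sentence names something else, read every energy as electronic energy at B3LYP-D3(BJ)/def2-SVP in the gas phase and every barrier as measured from the separated molecules.

Start with the dispersion term. What does it do to the barrier? At B3LYP-D3(BJ)/def2-SVP, in electronic energy, the D3(BJ) dispersion term lowers the barrier, counted from the separated molecules, by 10.0 kcal/mol. What does a swap of the basis set alone do? With B3LYP-D3(BJ)/def2-SVP as the reference, B3LYP-D3(BJ)/6-31G(d)//B3LYP-D3(BJ)/def2-SVP moves the barrier, counted from the separated molecules, by no more than 0.8 kcal/mol, in electronic energy in the gas phase: the two values count as about the same. Now the remaining levels, one at a time. With B3LYP-D3(BJ)/def2-SVP as the reference, M06-2X/def2-TZVP//B3LYP-D3(BJ)/def2-SVP gives a barrier, counted from the separated molecules, that is 3.1 kcal/mol higher, in electronic energy in the gas phase. And the next? With B3LYP-D3(BJ)/def2-SVP as the reference, PBE0-D3(BJ)/def2-SVP//B3LYP-D3(BJ)/def2-SVP gives a barrier, counted from the separated molecules, that is 3.5 kcal/mol lower, in electronic energy in the gas phase. And the last one? With B3LYP-D3(BJ)/def2-SVP as the reference, ωB97X-D/def2-TZVP//B3LYP-D3(BJ)/def2-SVP gives a barrier, counted from the separated molecules, that is 5.9 kcal/mol higher, in electronic energy in the gas phase.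

So much for the shifts. What are the barriers themselves, in that same order of levels? On the geometries optimised at B3LYP-D3(BJ)/def2-SVP, the saddle point's and those of the minima on both sides, the barrier in electronic energy above the separated molecules in the gas phase comes to 8.7 kcal/mol at B3LYP-D3(BJ)/def2-SVP, 18.7 kcal/mol at B3LYP/def2-SVP, 7.9 kcal/mol at B3LYP-D3(BJ)/6-31G(d), 11.8 kcal/mol at M06-2X/def2-TZVP, 5.2 kcal/mol at PBE0-D3(BJ)/def2-SVP and 14.6 kcal/mol at ωB97X-D/def2-TZVP.

Now the reaction energies, in the same order of levels. Computed, the step comes out with a reaction energy that comes to -23.2 kcal/mol between the separate, relaxed molecules of the two sides, in electronic energy at B3LYP-D3(BJ)/def2-SVP in the gas phase. Next stands a reaction energy that comes to -14.0 kcal/mol between the separate, relaxed molecules of the two sides, in electronic energy at B3LYP/def2-SVP//B3LYP-D3(BJ)/def2-SVP in the gas phase. Then comes a reaction energy that comes to -24.4 kcal/mol between the separate, relaxed molecules of the two sides, in electronic energy at B3LYP-D3(BJ)/6-31G(d)//B3LYP-D3(BJ)/def2-SVP in the gas phase. Beyond that you read a reaction energy that comes to -24.0 kcal/mol between the separate, relaxed molecules of the two sides, in electronic energy at M06-2X/def2-TZVP//B3LYP-D3(BJ)/def2-SVP in the gas phase, and then a reaction energy that comes to -32.6 kcal/mol between the separate, relaxed molecules of the two sides, in electronic energy at PBE0-D3(BJ)/def2-SVP//B3LYP-D3(BJ)/def2-SVP in the gas phase. The step closes with a reaction energy that comes to -24.1 kcal/mol between the separate, relaxed molecules of the two sides, in electronic energy at ωB97X-D/def2-TZVP//B3LYP-D3(BJ)/def2-SVP in the gas phase.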